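How unequal are the two carbon-sulfur bonds at the top of the pass in the step we have on the board, `C[C:7]1(C)[C:4](c2ncco2)=[CH:6][CH2:1][S:2]1(=O)=O>>C[C:7](C)=[C:4](c1ncco1)[CH:6]=[CH2:1].O=[S:2]=O`?

As drawn, from left to right, this step is a cheletropic loss of sulfur dioxide from a 3-sulfolene to a diene.

Let us read the ring. It has five atoms: S2, C7, C4, C6 and C1. S2 carries two oxygens, C7 carries two methyl groups, C4 carries an oxazole ring, and C1 is a methylene. The two carbons bound to sulfur are plainly different: one has no hydrogen and the other has two.

Two bonds break, C7-S2 and C1-S2. The carbon chain has to change as well: C7-C4 rises to a double bond, C6-C1 rises to a double bond, and C4-C6 drops to a single bond. Does sulfur move away from both carbons by the same distance on the way to the saddle point? And where between the ring and the products does that saddle point lie?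

We begin with the distances. The ring has a C7-S2 distance of 1.89 Å at the reactant end of the path and a C1-S2 distance of 1.84 Å. The saddle point shows lengths of 2.27 Å for C7-S2 and 2.44 Å for C1-S2 at the transition state.

Distances to two different carbons are one measure, and bond orders are another. The charges are IAO charges and the bond orders are of Wiberg's kind, in the IAO basis, at B3LYP-D3(BJ)/def2-SVP. How much of each bond is left at the top? The bond order of C7-S2 at the transition state, 0.35, is larger than that of C1-S2, 0.27. How far has each one travelled from its starting value? C7-S2 has made 52% of its change in bond order at the transition state, and C1-S2 has made 64% of its change in bond order. Taking the pair as one event, on average the two breaking bonds stand at 58% of their change in bond order, and the structure has a synchronicity of 0.89 at the transition state. The three links of the carbon chain, meanwhile, carry a bond order of 1.24 for C7-C4 at the transition state, a bond order of 1.46 for C6-C1 and a bond order of 1.40 for C4-C6.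

What is happening to the electrons around the departing sulfur? The sulfur atom carries a charge of 1.88 e on S2 at the reactant end of the path, and then a charge of 1.48 e on S2 at the transition state. The carbon with the two methyl groups carries a charge of -0.11 e on C7 at the reactant end of the path, and then a charge of 0.01 e on C7 at the transition state. The methylene carbon carries a charge of -0.44 e on C1 at the reactant end of the path, and then a charge of -0.31 e on C1 at the transition state.

Now the position of the saddle point along the path. The saddle point is central, and the path has a single stage.

How high is the pass? From here on, energies are given in electronic energy with zero-point energy at ωB97M-V/def2-TZVP//B3LYP-D3(BJ)/def2-SVP in the gas phase and a barrier is counted from the reactant at its lowest located minimum, unless something else is named. In the calculation, keeping the structures of the saddle point and of the minima on both sides as B3LYP-D3(BJ)/def2-SVP gave them, the barrier in electronic energy with zero-point energy above the reactant at its lowest located minimum in the gas phase is 21.8 kcal/mol at B3LYP-D3(BJ)/def2-SVP, 24.5 kcal/mol at B3LYP-D3(BJ)/6-31G(d), 33.9 kcal/mol at PBE0-D3(BJ)/def2-TZVP, 32.0 kcal/mol at ωB97X-D/6-311+G(d,p) and 36.0 kcal/mol at ωB97M-V/def2-TZVP.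

What does a continuum medium do to that climb? The barrier, counted from the reactant at its lowest located minimum, rises by 1.1 kcal/mol on the way from the gas phase into the SMD (solvation model based on density) continuum model of acetonitrile, at B3LYP-D3(BJ)/def2-SVP, in electronic energy.

Where does the step end? For `C=CC(=C(C)C)c1ncco1` and `O=S=O` the calculation gives a reaction energy of 18.5 kcal/mol at ωB97M-V/def2-TZVP//B3LYP-D3(BJ)/def2-SVP in the gas phase, in electronic energy with zero-point energy, between the separate, relaxed molecules of the two sides.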